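`O=c1o[cH:4][cH:6][cH:1][cH:3]1.O=[N+]([O-])c1ccc([C:8]#[CH:9])cc1>>O=C1O[C@H:4]2[CH:6]=[CH:1][C@@H:3]1[C:8](c1ccc([N+](=O)[O-])cc1)=[CH:9]2`

`O=c1o[cH:4][cH:6][cH:1][cH:3]1.[CH:8]#[CH:9]>>O=C1O[C@H:4]2[CH:6]=[CH:1][C@@H:3]1[CH:8]=[CH:9]2`

The two reactions drawn here belong to one class: read from left to right, each is a Diels-Alder reaction of a 2-pyrone with an alkyne.

The pyrone is the same molecule in both reactions: a six-membered ring of five carbons and one oxygen, with a carbonyl group at the carbon next to the ring oxygen. Its diene runs through C3, C1, C6 and C4, with C3-C1 and C6-C4 drawn double and C1-C6 drawn single. C3 is bonded to the carbonyl carbon, and C4 is bonded to the ring oxygen. The bond changes are also the same in both reactions. Two bonds form, C3-C8 and C4-C9, and no bond breaks. In the same step, C3-C1 and C6-C4 each drop to a single bond, C1-C6 rises to a double bond, and C8-C9 passes from a triple bond in the alkyne to a double bond. The one group that is changed sits on C8, an atom that gains a bond. In the 4-nitrophenyl member, C8 carries a benzene ring with a nitro group at the para position; in the hydrogen member, C8 carries a hydrogen atom. C9 bears a hydrogen atom in both members. Each product is a bridged bicycle with C3 and C4 as bridgeheads. Three two-atom bridges join them: the carbonyl carbon with the ring oxygen, the alkene C1-C6, and the alkene C8-C9.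

The energies in both media rest on the geometries optimised in the gas phase; the numbers compared are electronic energies at B3LYP-D3(BJ)/def2-SVP; which barrier is the lower is said only for gaps over 1.0 kcal/mol; both members' barriers are counted from the separated molecules. The 4-nitrophenyl member comes to a barrier of 17.2 kcal/mol in the gas phase, the hydrogen member to one of 19.6 kcal/mol; the 4-nitrophenyl member's is the lower by 2.4 kcal/mol. In a conductor-like polarizable continuum model of acetonitrile one finds a barrier of 17.6 kcal/mol for the 4-nitrophenyl member and of 20.5 kcal/mol for the hydrogen member, a gap of 2.9 kcal/mol with the 4-nitrophenyl member as the lower. Going from the gas phase to the conductor-like model of acetonitrile, the barrier of the 4-nitrophenyl member moves by +0.4 kcal/mol, that of the hydrogen member by +0.9 kcal/mol; the hydrogen member's barrier less the 4-nitrophenyl member's makes a gap of +2.4 kcal/mol before the change and of +2.9 kcal/mol after, a move of 0.5 kcal/mol. Across 533 counted pairs of 315 reactions in this class, a single barrier moves by a median of 1.2 kcal/mol, the gap of a pair by a median of 0.5 kcal/mol, signs left aside; eight of ten gaps stay within 0.9 kcal/mol; where the gap is called in the gas phase, in 344 pairs, the order holds in the conductor-like model of acetonitrile in 308, turns in none and is too close to call in 36; the count takes in this pair too. With a further pair of the class in view, the gap in the gas phase carries over to the conductor-like model of acetonitrile as it is, within 0.9 kcal/mol in eight cases of ten; the barriers themselves move at least twice as far: 1.2 kcal/mol in the median against 0.5 kcal/mol; these numbers are on the change of medium alone, not on how true the continuum model is. For this pair the gap's move is 0.5 kcal/mol: within the 0.9 kcal/mol that covers eight cases of ten; the 4-nitrophenyl member has the lower barrier in the gas phase and in the conductor-like model of acetonitrile alike: the order holds.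

How often such an estimate holds was counted on some computed cases of the class; for further cases it may hold less often.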